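The forecaster saw the two drawn structures and was told which bonds change, and it saw no number of the calculation. How high the climb is, how long the bonds are at the saddle point and how far each has come all lay out of its sight. The step as drawn is `CC[C:1](=O)[O:2]/[C:4](C)=[N:9]/c1ccncc1>>CC[C:1](=O)[N:9](c1ccncc1)[C:4](C)=[O:2]`. As drawn, from left to right, this step is a Mumm rearrangement.

In the reactant O2 links the propanoyl carbonyl carbon C1 to C4, which bears a methyl group and a double bond to N9. N9 in turn carries a pyridine ring. In the product N9 carries that ring and both acyl groups, the one around C1 and the one around C4. So N9-C1 forms and O2-C1 breaks, while C4-O2 rises to a double bond and C4-N9 drops to a single bond. The carbonyl group on C1 is drawn alike on both sides, and the ethyl group stays on C1. The nitrogen inside the pyridine ring is also drawn alike on both sides.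

What would set the height of the barrier? The forecaster thought the nucleophile would reach C1 from within the same molecule. The forecaster pictured a cyclic migration through N9, C4, O2 and C1. The pyridine ring was expected to draw density out of the nitrogen lone pair and make N9 a poorer nucleophile. That should raise the barrier somewhat. The ethyl group should leave the carbonyl carbon moderately electrophilic, and the methyl group on C4 should do little either way. The forecaster reasoned that the poor angle of approach at C1 would weigh more than anything electronic.

What would the two bonds look like at the top? The forecaster expected N9-C1 to be clearly longer than a normal single bond there. O2-C1 should be stretched beyond its resting length but still unsevered. The forecaster reasoned that making and breaking would be about equally far along, and it concluded that the transition state would be central.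

How high, then, is the barrier? Unless something else is named, barriers are counted from the reactant at its lowest located minimum and given in electronic energy, in the gas phase, at ωB97M-V/def2-TZVP//B3LYP-D3(BJ)/def2-SVP. Level after level on the same structures (the saddle point and the minima on both sides, from B3LYP-D3(BJ)/def2-SVP), the barrier in electronic energy above the reactant at its lowest located minimum in the gas phase reads 18.3 kcal/mol at B3LYP-D3(BJ)/def2-SVP, 18.2 kcal/mol at B3LYP-D3(BJ)/6-31G(d), 18.1 kcal/mol at B3LYP-D3(BJ)/def2-TZVP, 18.5 kcal/mol at PBE0-D3(BJ)/def2-SVP and 21.1 kcal/mol at ωB97M-V/def2-TZVP. The blind forecast of 29.0 kcal/mol for the barrier in electronic energy above the reactant at its lowest located minimum at ωB97M-V/def2-TZVP//B3LYP-D3(BJ)/def2-SVP in the gas phase lies 7.9 kcal/mol over the calculated value.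

And the energy change over the step as a whole? The two ends are separated by a -10.0 kcal/mol reaction energy in electronic energy between the reactant and the product, each at its lowest located minimum at ωB97M-V/def2-TZVP//B3LYP-D3(BJ)/def2-SVP in the gas phase.

What motion carries the structure across the top? The optimised saddle point has a single imaginary frequency of 317i cm-1. Of the stretching of the two forming and breaking bonds in the imaginary mode, N9-C1 makes up 37%, and of the stretching of the two forming and breaking bonds in the imaginary mode, O2-C1 makes up 63%.

How long are the two bonds? On the nitrogen side the optimised structures have N9-C1 measuring 1.43 Å at the product end of the path and N9-C1 measuring 1.93 Å at the transition state. The forecast of 1.95 Å for N9-C1 is 0.02 Å longer than the calculated value and counts as a hit. On the oxygen side the calculation has O2-C1 measuring 1.40 Å at the reactant end of the path and then O2-C1 measuring 1.80 Å at the transition state. The forecast of 1.72 Å for O2-C1 is 0.08 Å shorter than the calculated value and counts as a hit.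

What happens to the charges on the atoms that trade partners? The bond orders are of Wiberg's kind, in the IAO basis and the charges are IAO charges, at B3LYP-D3(BJ)/def2-SVP. The path leads from N9 with a charge of -0.32 e at the reactant end of the path to N9 with a charge of -0.29 e at the transition state. It also takes O2 with a charge of -0.33 e at the reactant end of the path to O2 with a charge of -0.43 e at the transition state. The third pair is C1 with a charge of 0.53 e at the reactant end of the path and C1 with a charge of 0.50 e at the transition state.

How far have the bonds come at the saddle point? The structure carries an N9-C1 bond order of 0.39 and an O2-C1 bond order of 0.44. Around C4 it carries a C4-O2 bond order of 1.35 and a C4-N9 bond order of 1.47. N9-C1 has made 37% of its change in bond order, and O2-C1 has made 53% of its change in bond order. On average the two forming and breaking bonds stand at 45% of their change in bond order. The blind forecast that the transition state would be central holds: this is a central transition state.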